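Start with the alkene, `CC(C)(C)O/[CH:1]=[CH:5]/C`. What sits on its double bond? C1 bears the oxygen of a tert-butoxy group, C5 bears a methyl group, and each of the two carries one hydrogen. Now look at the partner, `[CH2:7]=[N+:6]=[N-:2]`. C7 is a methylene end, N6 is the central nitrogen with the formal positive charge, and N2 is the terminal nitrogen with the formal negative charge. The whole step as drawn runs `[CH2:7]=[N+:6]=[N-:2].CC(C)(C)O/[CH:1]=[CH:5]/C>>CC(C)(C)O[C@@H:1]1[CH2:7][N:6]=[N:2][C@H:5]1C`.

As drawn, from left to right, this step is a 1,3-dipolar cycloaddition of a diazo compound to an alkene.

What changes between the two sides? Two bonds form, C7-C1 and N2-C5, so a ring of five atoms closes in the product. C7-N6 and C1-C5 each drop to a single bond.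

The calculation locates a saddle point for this step, and there the reacting atoms form a ring of five atoms. That saddle point and the minima on both sides were optimised at B3LYP-D3(BJ)/def2-SVP. Every other level you meet today is a single point on those geometries. So two questions are open for you: how high is the barrier, and how far does the number differ from level to level?

Energies are given in electronic energy at B3LYP-D3(BJ)/def2-SVP in the gas phase and a barrier is counted from the separated molecules, unless something else is named. What comes out at the geometry's own level? The saddle point stands at a barrier of 16.6 kcal/mol in electronic energy above the separated molecules at B3LYP-D3(BJ)/def2-SVP in the gas phase. Now keep the geometries and take the second level, where you find a barrier of 17.7 kcal/mol in electronic energy above the separated molecules at PBE0-D3(BJ)/def2-TZVP//B3LYP-D3(BJ)/def2-SVP in the gas phase. And the third level? For that one the calculation has a barrier of 22.2 kcal/mol in electronic energy above the separated molecules at ωB97X-D/def2-TZVP//B3LYP-D3(BJ)/def2-SVP in the gas phase.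

What about the two sides of the reaction? You begin again with the geometry's own level, which gives a reaction energy of -31.1 kcal/mol in electronic energy between the separate, relaxed molecules of the two sides at B3LYP-D3(BJ)/def2-SVP in the gas phase. The second level gives a reaction energy of -37.2 kcal/mol in electronic energy between the separate, relaxed molecules of the two sides at PBE0-D3(BJ)/def2-TZVP//B3LYP-D3(BJ)/def2-SVP in the gas phase. The third level gives a reaction energy of -35.2 kcal/mol in electronic energy between the separate, relaxed molecules of the two sides at ωB97X-D/def2-TZVP//B3LYP-D3(BJ)/def2-SVP in the gas phase.

Now return to the barrier and set each single point against the geometry's own level. What is the shift for the second level? From B3LYP-D3(BJ)/def2-SVP to PBE0-D3(BJ)/def2-TZVP//B3LYP-D3(BJ)/def2-SVP the barrier, counted from the separated molecules, rises by 1.1 kcal/mol; both barriers are in electronic energy in the gas phase. And for the third? From B3LYP-D3(BJ)/def2-SVP to ωB97X-D/def2-TZVP//B3LYP-D3(BJ)/def2-SVP the barrier, counted from the separated molecules, rises by 5.6 kcal/mol; both barriers are in electronic energy in the gas phase.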